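`C[C:3](=[S:6])[O:2][c:1]1ccccc1-c1cccc(F)c1`

A: Start at the reacting atoms. C1 is a ring carbon bonded to O2, and O2 is bonded to C3, which carries a methyl group and a double bond to S6. The ring atom next to C1 bears a fluorophenyl group.

B: Write out the whole step.

A: As drawn, it is `C[C:3](=[S:6])[O:2][c:1]1ccccc1-c1cccc(F)c1>>C[C:3]([S:6][c:1]1ccccc1-c1cccc(F)c1)=[O:2]`.

B: As drawn, from left to right, this step is a 1,3 shift of an aryl group from oxygen to sulfur in O-aryl thiono compounds.

A: C1-S6 forms and C1-O2 breaks. O2-C3 rises to a double bond, and C3-S6 drops to a single bond.

B: How high is the saddle point for this step? And what becomes of that height when the kind of energy changes, or the starting point of the count?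

A: We need the convention first. Unless something else is named, an energy here is an electronic energy at ωB97M-V/def2-TZVP on geometries from B3LYP-D3(BJ)/def2-SVP in the gas phase and a barrier is counted from the reactant at its lowest located minimum. On that footing, the calculation gives a 44.2 kcal/mol barrier above the reactant at its lowest located minimum, in electronic energy at ωB97M-V/def2-TZVP//B3LYP-D3(BJ)/def2-SVP in the gas phase.

B: Add the zero-point energy.

A: With that term, the step has a 42.5 kcal/mol barrier above the reactant at its lowest located minimum, in electronic energy with zero-point energy at ωB97M-V/def2-TZVP//B3LYP-D3(BJ)/def2-SVP in the gas phase.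

B: And enthalpy?

A: Here the step carries a 42.5 kcal/mol barrier above the reactant at its lowest located minimum, in enthalpy at ωB97M-V/def2-TZVP//B3LYP-D3(BJ)/def2-SVP in the gas phase.

B: Now free energy.

A: The harmonic treatment yields a 42.8 kcal/mol barrier above the reactant at its lowest located minimum, in free energy (harmonic, 1 atm) at ωB97M-V/def2-TZVP//B3LYP-D3(BJ)/def2-SVP in the gas phase. With the low modes after Grimme, the step has a 42.6 kcal/mol barrier above the reactant at its lowest located minimum, in free energy (low modes after Grimme, 1 atm) at ωB97M-V/def2-TZVP//B3LYP-D3(BJ)/def2-SVP in the gas phase.

B: What about the functional used for the geometries?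

A: There, the barrier, counted from the reactant at its lowest located minimum, falls by 1.6 kcal/mol when free energy (low modes after Grimme, 1 atm) takes the place of electronic energy at B3LYP-D3(BJ)/def2-SVP in the gas phase.

B: Which standard state do those free energies use?

A: The values so far use a pressure. The standard state of a free energy for a dissolved species is the reference concentration to which that free energy refers. On that reference, the harmonic treatment yields a 42.8 kcal/mol barrier above the reactant at its lowest located minimum, in free energy (harmonic, 1 M) at ωB97M-V/def2-TZVP//B3LYP-D3(BJ)/def2-SVP in the gas phase. With the low modes after Grimme, the step shows a 42.6 kcal/mol barrier above the reactant at its lowest located minimum, in free energy (low modes after Grimme, 1 M) at ωB97M-V/def2-TZVP//B3LYP-D3(BJ)/def2-SVP in the gas phase.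

B: From where else can the count start?

A: The minimum at the reactant end of the path is a starting point of its own, and from it the step has a 44.2 kcal/mol barrier above the minimum at the reactant end of the path, in electronic energy at ωB97M-V/def2-TZVP//B3LYP-D3(BJ)/def2-SVP in the gas phase.

B: Where does the step lead?

A: The path shows a reaction energy of -9.2 kcal/mol between the minima at the two ends of the path, in electronic energy at B3LYP-D3(BJ)/def2-SVP in the gas phase. It also shows a reaction energy of -10.7 kcal/mol between the minima at the two ends of the path, in electronic energy at ωB97M-V/def2-TZVP//B3LYP-D3(BJ)/def2-SVP in the gas phase.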